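Two bonds have to be made in `O=[C:1]=[C:4](Cl)Cl.CC(C)(CC#N)[C:7]#[CH:3]>>CC(C)(CC#N)[C:7]1=[CH:3][C:4](Cl)(Cl)[C:1]1=O`: C4-C3 and C1-C7. C4-C1, drawn double in the first reactant, drops to a single bond. C7-C3, drawn triple in the second reactant, is drawn double in the product. C1 keeps its oxygen and C4 keeps both chlorines. C3 carries its hydrogen, and C7 carries the carbon with the two methyl groups and the cyano-bearing chain. As drawn, from left to right, this step is a [2+2] cycloaddition of a ketene with an alkyne to a cyclobutenone.

What has to be known before anyone quotes a barrier for this step? How high is the saddle point, and in which kind of energy? What happens to the number when vibrations enter, when temperature terms enter, when the standard state is changed? And does it stay put on the same geometries at another level? One convention comes before any answer. Unless the sentence names something else, read every energy as electronic energy at ωB97M-V/def2-TZVP on geometries from B3LYP-D3(BJ)/def2-SVP in the gas phase and every barrier as measured from the separated molecules. On that convention the calculation finds a barrier of 17.0 kcal/mol at ωB97M-V/def2-TZVP//B3LYP-D3(BJ)/def2-SVP in the gas phase, in electronic energy, above the separated molecules.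

Now the vibrations. Zero-point energy is the vibrational energy that a molecule keeps even in its lowest state. The saddle point then stands at a barrier of 17.2 kcal/mol at ωB97M-V/def2-TZVP//B3LYP-D3(BJ)/def2-SVP in the gas phase, in electronic energy with zero-point energy, above the separated molecules. Against the bare electronic energy, the barrier, counted from the separated molecules, moves by 0.2 kcal/mol when electronic energy with zero-point energy takes the place of electronic energy at B3LYP-D3(BJ)/def2-SVP in the gas phase: the two values count as about the same.

Enthalpy is the next kind to ask about. Here the step shows a barrier of 16.9 kcal/mol at ωB97M-V/def2-TZVP//B3LYP-D3(BJ)/def2-SVP in the gas phase, in enthalpy, above the separated molecules. On the same comparison, the barrier, counted from the separated molecules, moves by 0.1 kcal/mol when enthalpy takes the place of electronic energy at B3LYP-D3(BJ)/def2-SVP in the gas phase: the two values count as about the same.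

What does free energy do to the count? The calculation arrives at a barrier of 29.9 kcal/mol at ωB97M-V/def2-TZVP//B3LYP-D3(BJ)/def2-SVP in the gas phase, in free energy (harmonic, 1 atm), above the separated molecules. The barrier, counted from the separated molecules, rises by 12.9 kcal/mol when free energy (harmonic, 1 atm) takes the place of electronic energy at B3LYP-D3(BJ)/def2-SVP in the gas phase.

Does the handling of the low modes matter? Treated the other way, the step has a barrier of 31.0 kcal/mol at ωB97M-V/def2-TZVP//B3LYP-D3(BJ)/def2-SVP in the gas phase, in free energy (low modes after Grimme, 1 atm), above the separated molecules. The barrier, counted from the separated molecules, rises by 14.0 kcal/mol when free energy (low modes after Grimme, 1 atm) takes the place of electronic energy at B3LYP-D3(BJ)/def2-SVP in the gas phase.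

One choice remains, the standard state. With it changed, the harmonic count comes to a barrier of 28.0 kcal/mol at ωB97M-V/def2-TZVP//B3LYP-D3(BJ)/def2-SVP in the gas phase, in free energy (harmonic, 1 M), above the separated molecules. The barrier, counted from the separated molecules, rises by 11.0 kcal/mol when free energy (harmonic, 1 M) takes the place of electronic energy at B3LYP-D3(BJ)/def2-SVP in the gas phase. The treatment of the low modes, on that same state, comes to a barrier of 29.1 kcal/mol at ωB97M-V/def2-TZVP//B3LYP-D3(BJ)/def2-SVP in the gas phase, in free energy (low modes after Grimme, 1 M), above the separated molecules. The barrier, counted from the separated molecules, rises by 12.1 kcal/mol when free energy (low modes after Grimme, 1 M) takes the place of electronic energy at B3LYP-D3(BJ)/def2-SVP in the gas phase.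

Next, hold the geometries and ask what other levels make of them. The barrier in electronic energy above the separated molecules in the gas phase, always with the saddle point and the minima on both sides as optimised at B3LYP-D3(BJ)/def2-SVP, comes to 9.9 kcal/mol at B3LYP-D3(BJ)/def2-SVP, 13.6 kcal/mol at M06-2X/6-31G(d), 17.4 kcal/mol at M06-2X/def2-TZVP, 17.7 kcal/mol at ωB97X-D/def2-TZVP and 17.0 kcal/mol at ωB97M-V/def2-TZVP. How far does each stand from the level that made the geometries? To begin, set against B3LYP-D3(BJ)/def2-SVP, M06-2X/6-31G(d)//B3LYP-D3(BJ)/def2-SVP raises the barrier, counted from the separated molecules, by 3.7 kcal/mol; both barriers are in electronic energy in the gas phase. Next, set against B3LYP-D3(BJ)/def2-SVP, M06-2X/def2-TZVP//B3LYP-D3(BJ)/def2-SVP raises the barrier, counted from the separated molecules, by 7.5 kcal/mol; both barriers are in electronic energy in the gas phase. And then, set against B3LYP-D3(BJ)/def2-SVP, ωB97X-D/def2-TZVP//B3LYP-D3(BJ)/def2-SVP raises the barrier, counted from the separated molecules, by 7.8 kcal/mol; both barriers are in electronic energy in the gas phase.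

Where does the step lead? The step shows a -50.8 kcal/mol reaction energy at B3LYP-D3(BJ)/def2-SVP in the gas phase, in electronic energy, between the minima at the two ends of the path. The same step shows a -51.2 kcal/mol reaction energy at ωB97M-V/def2-TZVP//B3LYP-D3(BJ)/def2-SVP in the gas phase, in electronic energy, between the minima at the two ends of the path.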